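Which bonds change in the step `Fc1ccc([CH:9]=[O+:5][BH3-:8])cc1>>Fc1ccc([CH2:9][O:5][BH2:8])cc1`, and what can be said of its barrier? In the reactant, C9 bears one hydrogen and a benzene ring with fluorine para to C9, and it is joined to O5 by a double bond; O5 is joined to B8, which bears H8 and two further hydrogens. As drawn, from left to right, this step is a hydride shift from boron to carbon in the Lewis adduct of a borane and a carbonyl compound. The reactant is drawn with two formal charges, positive on O5 and negative on B8, and the product is drawn with none. H8 passes from B8 to C9: B8-H8 breaks and H8-C9 forms. In the same step, C9-O5 drops to a single bond. The product has a methylene carbon at C9, which bears the former H8, a second hydrogen, the fluorinated ring and O5. Boron has four bonds as drawn in the reactant and three in the product, where B8 bears O5 and two hydrogens. Barriers are told in electronic energy, at B3LYP-D3(BJ)/def2-SVP; a barrier is counted from the reactant at its lowest located minimum; a solvent model enters by single points alone, on the geometries optimised in the gas phase. In a conductor-like polarizable continuum model of acetonitrile this step's barrier is 19.1 kcal/mol; in the SMD (solvation model based on density) continuum model of acetonitrile it is 19.5 kcal/mol; that makes a shift of +0.4 kcal/mol. Among the steps counted for the class, 257 in all, the shift of the barrier has +0.6 kcal/mol as its median and +0.3 kcal/mol to +0.8 kcal/mol as the span of eight in ten; this step, itself counted, lies within that span. When a further step of the class is taken up, the barrier in the SMD model of acetonitrile is estimated as the one in the conductor-like model of acetonitrile plus 0.6 kcal/mol; the margin on that is 0.3 kcal/mol (so far does the span reach from its median); the margin is on the shift alone, not on how true either model is. This step's barrier by the rule is 19.1 kcal/mol plus 0.6 kcal/mol, which is 19.7 kcal/mol; the calculation in the SMD model of acetonitrile gives 19.5 kcal/mol, so that 0.2 kcal/mol lies between the two, inside the margin; without the 0.6 kcal/mol of the rule the gap is 0.4 kcal/mol.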